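On seeing the two structures, the forecaster pictured one cyclic motion. It would let the nitroso oxygen attack the carbonyl carbon while a hydrogen passes from nitrogen to the carbonyl oxygen.

What can be read from the drawing alone? The reaction is `C[CH:8]=[O:4].[NH2:7][N:6]=[O:2]>>[H]/[N:7]=[N:6]/[O:2][CH:8](C)[OH:4]`. Who is who must be settled at the start: partner A is `[NH2:7][N:6]=[O:2]`, which bears O2, H7, N6 and N7, and partner B is `C[CH:8]=[O:4]`, which bears O4 and C8. The bond C8-O2 forms and O4-H7 forms, while N7-H7 breaks. The reacting atoms O2, N6, N7, H7, O4 and C8 close a ring of six.

The forecaster reasoned that the nitroso oxygen is a weak nucleophile and that the aldehyde carbon is only moderately open to attack. It reasoned that a ring of six would let the hydrogen cross comfortably. The forecaster argued that the carbonyl pi bond would have to be largely given up before the new bonds could pay for it, so it expected a high gas-phase barrier from the complex. For C8-O2 the forecaster expected a distance stretched beyond a full bond, since the carbon should be pyramidalizing as the oxygen closes in. The hydrogen should sit between N7 and O4, it thought, with the transfer coupled to the heavy-atom bond. The forecaster judged that all changes would be partly advanced, so the saddle point should be neither reactant-like nor product-like.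

What has to be known to test this? To begin with, where do the atoms stand at the saddle point? The calculation gives 1.23 Å for O4-H7 and 1.86 Å for C8-O2 and 1.26 Å for N7-H7 at the transition state. For scale, the ends of the path show N7-H7 at 1.04 Å at the reactant end of the path, and then O4-H7 at 0.97 Å at the product end of the path and C8-O2 at 1.48 Å.

Distances alone do not tell how far a bond has changed, and for that a measure is needed: the charges are IAO charges and the bond orders are of Wiberg's kind, in the IAO basis, at B3LYP-D3(BJ)/def2-SVP. By the calculation, C8-O2 stands at 54% of its change in bond order at the transition state, and O4-H7 stands at 43% of its change in bond order. For the bond that is given up, N7-H7 stands at 42% of its change in bond order. As to the hydrogen's two bonds, O4-H7 and N7-H7 are about equally far along at the transition state. Over all three, on average the three forming and breaking bonds stand at 46% of their change in bond order at the transition state. Does the motion come in parts? According to the calculation, along the path the bonds change in one stage, and along the path C8-O2 and O4-H7 change together.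

How high is the climb? A convention has to be fixed before any energy is named: the level is ωB97M-V/def2-TZVP//B3LYP-D3(BJ)/def2-SVP in the gas phase and the energies are given in electronic energy, unless something else is named; a barrier is counted from the complex of the two partners. The calculation gives a barrier of 20.9 kcal/mol in electronic energy above the complex of the two partners at ωB97M-V/def2-TZVP//B3LYP-D3(BJ)/def2-SVP in the gas phase. How much hangs on the functional? By the calculation, the same saddle point gives a barrier in electronic energy above the complex of the two partners in the gas phase of 19.2 kcal/mol at B3LYP-D3(BJ)/def2-SVP, 19.3 kcal/mol at M06-2X/def2-TZVP and 20.9 kcal/mol at ωB97M-V/def2-TZVP. What is left at the other end of the path? The calculation gives a reaction energy of -0.7 kcal/mol in electronic energy between the minima at the two ends of the path at ωB97M-V/def2-TZVP//B3LYP-D3(BJ)/def2-SVP in the gas phase.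

Now the guesses, one at a time. On the height: the blind forecast of 30.0 kcal/mol for the barrier in electronic energy above the complex of the two partners at ωB97M-V/def2-TZVP//B3LYP-D3(BJ)/def2-SVP in the gas phase came out 9.1 kcal/mol too high. On the hydrogen's new bond: the blind forecast of 1.25 Å for O4-H7 at the transition state came out 0.02 Å too long, which counts as a hit. On the carbon-oxygen distance: the forecast of 1.85 Å for C8-O2 came out 0.01 Å too short, which counts as a hit. On the place of the saddle point along the path: the blind forecast that the transition state would be central holds: the saddle point is central.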